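Student: How high is the barrier for moving the nitrogen group of `[CH2:2]=[CH:3][C:9](=[O:5])[N:7](C)O` from the carbonyl carbon to the far end of the alkene, and how does the number depend on the level of theory used?

Tutor: Begin with the bonds. N7-C2 forms and N7-C9 breaks. That is the whole of the making and breaking as drawn: the nitrogen N7, which carries a methyl group and a hydroxyl group, leaves the carbonyl carbon C9 and arrives at the terminal methylene carbon C2. Now read the rest of the chain. In the reactant C3-C2 is the alkene double bond, and in the product it drops to a single bond. C9-C3 is drawn single in the reactant and rises to a double bond. The oxygen O5 stays on C9 throughout, so the product `C[N:7](O)[CH2:2][CH:3]=[C:9]=[O:5]` has a carbon chain ending in two double bonds that share C9. With labels the step is `C[N:7](O)[C:9](=[O:5])[CH:3]=[CH2:2]>>C[N:7](O)[CH2:2][CH:3]=[C:9]=[O:5]`.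

At the saddle point N7, C9, C3 and C2 form a ring of four atoms, while O5 stands outside that ring on C9.

Two things are open. How high is the barrier for such a shift? And what does each level give for it when the structures themselves are left untouched?

A convention comes before any energy: barriers are counted from the minimum at the reactant end of the path; unless something else is named they are given in electronic energy, in the gas phase, at B3LYP-D3(BJ)/def2-SVP.

The saddle point and the minima on both sides were optimised at that level, and the other two levels are single points on those structures. Going through them by name, with the saddle point and the minima on both sides kept as optimised at B3LYP-D3(BJ)/def2-SVP, the barrier in electronic energy above the minimum at the reactant end of the path in the gas phase comes to 56.8 kcal/mol at B3LYP-D3(BJ)/def2-SVP, 57.4 kcal/mol at B3LYP/def2-SVP and 58.0 kcal/mol at ωB97M-V/def2-TZVP.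

The two levels that share a name apart from the dispersion term can be set side by side: at B3LYP-D3(BJ)/def2-SVP, in electronic energy, the D3(BJ) dispersion term moves the barrier, counted from the minimum at the reactant end of the path, by 0.6 kcal/mol, which counts as about the same.

Next comes the remaining level, with its own basis set: going from B3LYP-D3(BJ)/def2-SVP to ωB97M-V/def2-TZVP//B3LYP-D3(BJ)/def2-SVP, in electronic energy in the gas phase, raises the barrier, counted from the minimum at the reactant end of the path, by 1.2 kcal/mol.

What about the energy of the product end of the path? At the geometry's own level the calculation finds an 18.6 kcal/mol reaction energy in electronic energy between the minima at the two ends of the path at B3LYP-D3(BJ)/def2-SVP in the gas phase. Leaving out the dispersion term yields an 18.1 kcal/mol reaction energy in electronic energy between the minima at the two ends of the path at B3LYP/def2-SVP//B3LYP-D3(BJ)/def2-SVP in the gas phase. The third level has a 15.9 kcal/mol reaction energy in electronic energy between the minima at the two ends of the path at ωB97M-V/def2-TZVP//B3LYP-D3(BJ)/def2-SVP in the gas phase.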